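The forecaster saw the reaction as drawn, `O=C1CC[N+:1](=[CH2:6])[N-:9]1.C[C:2](C1CC1)=[CH2:8]>>C[C@@:2]1(C2CC2)[CH2:6][N:1]2CCC(=O)[N:9]2[CH2:8]1`, along with the bonds that change, the level, the medium and what was asked. What it did not see was any number of the calculation.

The drawing shows a five-membered ring on the left that holds a positive N1 and a negative N9 side by side. N1 carries the methylene carbon C6 through a double bond, and N9 stands next to the carbonyl carbon. The other molecule has C2 doubly bonded to the methylene carbon C8, and C2 also bears a methyl group and a cyclopropyl group. As drawn, from left to right, this step is a 1,3-dipolar cycloaddition of an azomethine imine to an alkene. Partner A is `[CH2:6]=[N+:1]1CCC(=O)[N-:9]1`, which bears N1, C6 and N9, and partner B is `[CH2:8]=[C:2](C)C1CC1`, which bears C2 and C8. C6-C2 and N9-C8 form, and C6-N1 and C2-C8 each drop to a single bond. The drawn product holds two five-membered rings that share one nitrogen-nitrogen bond.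

What should each end of the reacting pair do? The forecaster reasoned that C6 should be the electrophilic end and that N9 should be the nucleophilic one. It reasoned that C8 should be the electron-rich carbon, while C2 should best tolerate positive character.

How long would the two new bonds be at the saddle point? The forecaster thought that the two substituents on C2 should push the approaching C6 away. It expected C6-C2 to stay long and loosely formed. It expected N9-C8 to be the shorter of the two, since the anionic nitrogen should close readily on the bare methylene.

What barrier and what shape of transition state would that give? The forecaster judged the dipole fairly reactive and the alkene a reasonably good partner. It expected the cost of building a quaternary center at C2 to weigh on the barrier. The forecaster concluded that one advanced bond and one just started would place the transition state centrally overall.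

Now the structures from the calculation. The path runs in one stage. Its saddle point has a C6-C2 distance of 2.16 Å at the transition state, and the forecast of 2.35 Å for C6-C2 is 0.19 Å longer than the calculated value. The nitrogen end of the new ring shows an N9-C8 distance of 2.20 Å; the forecast of 2.10 Å for N9-C8 is 0.10 Å shorter than the calculated value and counts as a hit. The path runs on to a C6-C2 distance of 1.56 Å at the product end of the path and an N9-C8 distance of 1.44 Å.

How far have the bonds come at the saddle point? The bond orders are of Wiberg's kind, in the IAO basis and the charges are IAO charges, at B3LYP-D3(BJ)/def2-SVP. The new bonds stand as C6-C2 with a bond order of 0.40 at the transition state and N9-C8 with a bond order of 0.34. The two bonds drawn double on the left of the arrow stand as C6-N1 with a bond order of 1.35 and C2-C8 with a bond order of 1.46. Counted as progress, C6-C2 has covered 41% of the way to its product bond order, and N9-C8 has covered 34% of the way to its product bond order. The forecast that N9-C8 would be the more advanced bond does not hold: C6-C2 is slightly ahead. The two forming bonds have made 38% of their change in bond order on average, with a synchronicity of 0.90 at the transition state. The blind forecast that the transition state would be central does not hold: the transition state is early.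

Which pair of frontier orbitals lies closer in energy? The gap from the HOMO of partner A to the LUMO of partner B at B3LYP-D3(BJ)/def2-SVP, 6.6 eV, is larger than the gap from the HOMO of partner B to the LUMO of partner A at B3LYP-D3(BJ)/def2-SVP, 4.9 eV.

What remains is the energy. The setting, unless another is named: electronic energy, ωB97X-D/def2-TZVP//B3LYP-D3(BJ)/def2-SVP, the gas phase, with a barrier measured from the complex of the two partners.

A first figure for the climb is a 15.5 kcal/mol barrier in electronic energy above the complex of the two partners at B3LYP-D3(BJ)/def2-SVP in the gas phase.

What do the partners pay to reach the saddle point, and what do they get back? The 14.9 kcal/mol of electronic energy to distort partner A, the 11.3 kcal/mol of electronic energy to distort partner B and the electronic interaction energy of -18.2 kcal/mol between them add up to the barrier of 8.0 kcal/mol in electronic energy above the separated molecules at B3LYP-D3(BJ)/def2-SVP in the gas phase. One caution: in a basis of this size each partner borrows the other's basis functions once the two are close, which lowers the complex and the transition state by a few kcal/mol against the separated molecules (basis-set superposition).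

A surrounding medium can be added to this count. The barrier, counted from the separated molecules, rises by 4.4 kcal/mol on the way from the gas phase into the SMD (solvation model based on density) continuum model of acetonitrile, at B3LYP-D3(BJ)/def2-SVP, in electronic energy. The barrier, counted from the separated molecules, rises by 2.4 kcal/mol on the way from the gas phase into the SMD (solvation model based on density) continuum model of toluene, at B3LYP-D3(BJ)/def2-SVP, in electronic energy.

For the step as a whole, the calculation has a reaction energy of -34.9 kcal/mol in electronic energy between the minima at the two ends of the path at ωB97X-D/def2-TZVP//B3LYP-D3(BJ)/def2-SVP in the gas phase.

How high is the climb from the complex with the triple-zeta basis? The calculation arrives at a 20.9 kcal/mol barrier in electronic energy above the complex of the two partners at ωB97X-D/def2-TZVP//B3LYP-D3(BJ)/def2-SVP in the gas phase. The blind forecast of 19.0 kcal/mol for the barrier in electronic energy above the complex of the two partners at ωB97X-D/def2-TZVP//B3LYP-D3(BJ)/def2-SVP in the gas phase lies 1.9 kcal/mol under the calculated value and counts as a hit.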